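`C[C:3](=[S:6])[O:7][c:9]1cccc(-c2cccc(C#N)c2)c1`

I start with the atoms as drawn. C3 carries a methyl group, a double bond to S6 and a single bond to O7. O7 is joined to C9, and C9 belongs to a six-membered carbon ring. That ring carries a second six-membered ring, and the second ring bears the cyano group.

Now the step itself: `C[C:3](=[S:6])[O:7][c:9]1cccc(-c2cccc(C#N)c2)c1>>C[C:3]([S:6][c:9]1cccc(-c2cccc(C#N)c2)c1)=[O:7]`. As drawn, from left to right, this step is a 1,3 shift of an aryl group from oxygen to sulfur in O-aryl thiono compounds.

I count the changes from the two drawings. C9-S6 forms. C9-O7 breaks. O7-C3 rises to a double bond. C3-S6 drops to a single bond. The methyl group stays on C3. The second ring and its cyano group stay as drawn. So the aryl group has moved from oxygen to sulfur, and the atoms around C3 have traded their bonds.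

That settles the bonds. Now I need energies. How high is the saddle point between these two structures? What number does each further level give on the structures already in hand? And where does the product stand against the reactant?

I fix the geometry first. The saddle point and the minima on both sides were optimised at B3LYP-D3(BJ)/def2-SVP in gas phase, and every other level is a single point on those structures. Energies are given in electronic energy at B3LYP-D3(BJ)/def2-SVP in the gas phase and a barrier is counted from the reactant at its lowest located minimum, unless something else is named.

I begin where the geometry was found. The calculation gives a 41.8 kcal/mol barrier in electronic energy above the reactant at its lowest located minimum at B3LYP-D3(BJ)/def2-SVP in the gas phase. I take the first single point next, and it brings a 43.3 kcal/mol barrier in electronic energy above the reactant at its lowest located minimum at ωB97X-D/6-311+G(d,p)//B3LYP-D3(BJ)/def2-SVP in the gas phase. The second single point brings a 43.8 kcal/mol barrier in electronic energy above the reactant at its lowest located minimum at ωB97X-D/def2-TZVP//B3LYP-D3(BJ)/def2-SVP in the gas phase.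

Now the product end of the step. I write down a reaction energy of -11.4 kcal/mol in electronic energy between the reactant and the product, each at its lowest located minimum at B3LYP-D3(BJ)/def2-SVP in the gas phase. The first single point brings a reaction energy of -12.8 kcal/mol in electronic energy between the reactant and the product, each at its lowest located minimum at ωB97X-D/6-311+G(d,p)//B3LYP-D3(BJ)/def2-SVP in the gas phase. The second brings a reaction energy of -13.2 kcal/mol in electronic energy between the reactant and the product, each at its lowest located minimum at ωB97X-D/def2-TZVP//B3LYP-D3(BJ)/def2-SVP in the gas phase.

I go back to the barrier and set each single point against the level of the geometry, in the same order. I take the first one. In electronic energy in the gas phase, the change from B3LYP-D3(BJ)/def2-SVP to ωB97X-D/6-311+G(d,p)//B3LYP-D3(BJ)/def2-SVP raises the barrier, counted from the reactant at its lowest located minimum, by 1.5 kcal/mol. Now the second. In electronic energy in the gas phase, the change from B3LYP-D3(BJ)/def2-SVP to ωB97X-D/def2-TZVP//B3LYP-D3(BJ)/def2-SVP raises the barrier, counted from the reactant at its lowest located minimum, by 2.0 kcal/mol.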